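Which bonds have to be made and broken in `C[C:1]1=[CH:11][CH2:5][CH:3]=[C:4](c2ccco2)[CH2:10]1>>C[c:1]1[cH:11][cH:5][cH:3][c:4](-c2ccco2)[cH:10]1.[H][H]`? H5-H10 forms, while H5-C5 and C10-H10 break.

As drawn, from left to right, this step is a loss of dihydrogen from a cyclohexa-1,4-diene to an arene.

What is the starting molecule? The reactant `C[C:1]1=[CH:11][CH2:5][CH:3]=[C:4](c2ccco2)[CH2:10]1` is a six-membered carbon ring whose two double bonds are C11-C1 and C4-C3.

What sits at the reacting atoms? C5 carries H5 and one further hydrogen, and its ring neighbours, C11 and C3, each carry one hydrogen. C10 carries H10 and one further hydrogen. Its ring neighbours are C1, which bears a methyl group, and C4, which bears a furan ring through the carbon next to the furan oxygen. C5 and C10 stand opposite each other in the ring.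

What do the products look like? The arene `C[c:1]1[cH:11][cH:5][cH:3][c:4](-c2ccco2)[cH:10]1` has one hydrogen each on C5 and C10, and `[H][H]` is the dihydrogen made of H5 and H10. C5-C11, C5-C3, C1-C10 and C10-C4 gain double-bond character. C11-C1 and C4-C3, drawn double in the reactant, are drawn as ring bonds of the arene.

As its zero a barrier has the reactant at its lowest located minimum; every structure stays as optimised in the gas phase; a solvent model changes the energy alone; the barriers told here are electronic energies, all at B3LYP-D3(BJ)/def2-SVP. For this step a barrier of 47.7 kcal/mol in a conductor-like polarizable continuum model of acetonitrile stands beside one of 48.0 kcal/mol in the SMD (solvation model based on density) continuum model of acetonitrile; that makes a shift of +0.3 kcal/mol. With 117 steps of this class counted, a median shift of +0.3 kcal/mol is found, and a span of +0.2 kcal/mol to +0.3 kcal/mol for eight of ten; this step is one of the counted; it lies at the upper edge of that span. Should a further step of the class come up, add 0.3 kcal/mol to the value in the conductor-like model of acetonitrile, and the result estimates that step's barrier in the SMD model of acetonitrile, plus or minus 0.1 kcal/mol, the span's greatest distance from the median; such a margin leaves each model's own error aside. For the step at hand, 47.7 kcal/mol plus 0.3 kcal/mol gives 48.0 kcal/mol, the very value computed in the SMD model of acetonitrile, to the tenth; had nothing been added, 0.3 kcal/mol would lie between the two.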